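For the step `CC1(C)COC(c2ccc([C@H](c3ccc(Cl)cc3)[OH:5])cc2)=N1.CC(C)[C:2](=O)[n+:4]1ccc(N2CCCC2)cc1.CC(C)C(=O)[O-:6]>>CC(C)[C:2](=O)[O:5][C@@H](c1ccc(Cl)cc1)c1ccc(C2=NC(C)(C)CO2)cc1.CC(C)C(=O)[OH:6].c1c[n:4]ccc1N1CCCC1`, which bonds change, what does the transition state look like, and how large is the barrier?

In the substrate, O5 is a hydroxyl oxygen that bears H5, and its carbon also carries a chlorophenyl ring and another benzene ring. In the isobutyryl pyrrolidinopyridinium, C2 is the carbonyl carbon; it bears an isopropyl group and is bonded to N4, the formally positive ring nitrogen. The pyrrolidine ring stands across the pyridinium ring from N4. O6 is an oxygen of the isobutyrate, which has a formal negative charge. O5-C2 and H5-O6 form, while C2-N4 and O5-H5 break. The step is an acyl transfer from an acyl pyridinium ion to an alcohol, with a carboxylate taking the proton.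

The forecaster had the drawings, the changing bonds, the method and what was asked, and no number. From the structures one would expect opposing effects at C2. The forecaster reasoned that the pyrrolidino group would make the isobutyryl pyrrolidinopyridinium less electrophilic. It reasoned that the isopropyl group and the secondary diarylmethyl alcohol would hinder attack at C2. The forecaster argued that the carboxylate should strongly raise the nucleophilicity of the alcohol. The forecaster inferred a barrier from the balance of these effects. The forecaster reasoned that the developing bond to C2 would make the hydroxyl proton far more acidic. It expected the proton to be largely transferred to O6 at the transition state. It thought the attack on the activated carbonyl would be moderately early. It expected O5-C2 to be clearly longer than a tetrahedral single bond at the transition state.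

Geometry comes next: the optimised structure shows O5-C2 at 2.00 Å and H5-O6 at 1.19 Å and C2-N4 at 1.53 Å and O5-H5 at 1.23 Å at the transition state. On the new carbon-oxygen contact, the forecast of 1.72 Å for O5-C2 came out 0.28 Å too short. The guess of 1.08 Å for H5-O6 turned out 0.11 Å too short. For comparison, the reactant has C2-N4 measuring 1.45 Å in the path's first minimum and O5-H5 measuring 1.01 Å at the reactant end of the path. The product has O5-C2 measuring 1.35 Å at the product end of the path and H5-O6 measuring 1.02 Å in the path's last minimum.

A second measure of these contacts is the bond order. The Wiberg bond orders are those of GFN2-xTB. Of the bonds that form, the structure has an O5-C2 bond order of 0.33 at the saddle and an H5-O6 bond order of 0.44. Of the bonds that break, it has a C2-N4 bond order of 0.83 and an O5-H5 bond order of 0.39.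

That leaves the energy. The zero is the reactant-side minimum, in gas-phase electronic energy; at the reactant end the molecules form a single complex. The coordinates and energies were obtained with OrbMol v2, which is a neural network potential. The potential was built to copy ωB97M-V with def2-TZVPD. Every electronic energy carries a correction from a small network taught on related steps at the potential's target DFT level. The calculation finds a barrier of 8.5 kcal/mol. The blind guess of 13.0 kcal/mol for the barrier turned out 4.5 kcal/mol too high. As for the overall change, the calculation finds a reaction energy of -22.5 kcal/mol, from one end of the path to the other, where the products stay together as one complex. The barrier counts from one conformer and arrangement of the partners, and a lower one may exist. Zero-point energy is missing from the electronic energies, while a hydrogen moves in this step. Not drawn is a hydrogen bond at the end, from the former H5 to N4. The path ends with the pyridine off the carbon, and a shallow adduct in between cannot be ruled out at the reference level.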